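Which bonds change in `[H]/N=[C:7](\C#N)[C:3](=[O:8])[N:1](C)O>>[O+:8]#[C-:3].[H]/N=[C:7](\C#N)[N:1](C)O`, and how does the barrier of such a step differ between two kinds of calculation?

N1-C7 has to be made, and C3-C7 and N1-C3 have to be broken. Its class: steps of two public data sets, computed anew, in which bonds between the same elements form, break and change their order in the same pattern.

Let us go through the reactant patiently, atom by atom. It is an open chain with no ring anywhere in it. C7 is an imine carbon: it has a double bond to a nitrogen that bears one hydrogen, and it carries a cyano group. Its third neighbour is C3, a carbonyl carbon with a double bond to O8. C3 is also bonded to N1, and that makes the carbonyl group part of an amide. N1 bears a methyl group and a hydroxyl group, so this is an amide with a hydroxyl group on its nitrogen.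

C3 stands between C7 and N1, and the step takes away both of those links. O8 stays on C3, and the two atoms leave as one small molecule, carbon monoxide. C3-O8 is drawn double in the reactant and triple in carbon monoxide, where C3 bears a formal negative charge and O8 a formal positive charge. In the other product, the new bond N1-C7 joins the nitrogen directly to the imine carbon, and C7 now bears the imine nitrogen, the cyano group and N1. The methyl, hydroxyl and cyano groups stand unchanged on both sides of the arrow. At the saddle point, N1, C3 and C7 form a ring of three atoms, and C3-O8 lies outside that ring.

The geometries come from B3LYP-D3(BJ)/def2-SVP; the barriers, electronic energies in the gas phase, count from the minimum at the reactant end of the path. The barrier of this step: 74.5 kcal/mol at B3LYP/def2-SVP; 73.5 kcal/mol at B3LYP-D3(BJ)/def2-SVP; the move, -1.0 kcal/mol. The class's own record, 58 steps computed alike: a median move of -0.6 kcal/mol, eight of ten from -1.3 kcal/mol to -0.1 kcal/mol: this step lies inside that span. The barrier at B3LYP/def2-SVP with the class's median added came within 0.7 kcal/mol of the barrier at B3LYP-D3(BJ)/def2-SVP in eight of ten or more of these steps: allow for as much on a next step of the class. For this step too the sum came within the allowance: 73.9 kcal/mol, 0.4 kcal/mol from its barrier at B3LYP-D3(BJ)/def2-SVP; without the median added the miss is 1.0 kcal/mol; this step is one of the 58 steps counted.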